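Looking at `Clc1cccc(-n2ncnc2NCc2ccccc2[S@@:2]([CH2:3][CH:7]=[CH2:9])=[O:6])c1Cl>>c1c(-n2ncnc2NCc2ccccc2[S:2][O:6][CH2:9][CH:7]=[CH2:3])c(c(Cl)cc1)Cl`, the forecaster thought that the sulfur-carbon bond C3-S2 was weak. The drawing shows a [2,3]-sigmatropic shift of an allyl sulfoxide. In the drawing C9-O6 forms and C3-S2 breaks. C7-C3 rises to a double bond, while C9-C7 and S2-O6 each drop to a single bond. The aryl ring on S2 carries, at the neighbouring position, a methylene group joined to an amine nitrogen on a triazole ring, and that triazole bears a dichlorophenyl group.

The forecaster pictured S2, O6, C9, C7 and C3 in one compact and well-organised ring at the transition state. It reasoned that such a ring would make few demands. The forecaster concluded that the weak bond and the tidy ring would hold the electronic barrier down. The aryl group on sulfur was thought to help a little through conjugation. The forecaster assumed that the amine hydrogen could make a weak contact with the sulfoxide oxygen in the reactant. That contact should stabilise the reactant and make the oxygen less available, which would raise the barrier somewhat. The forecaster reasoned that the dichlorophenyl triazole would act only through that contact. The barrier should therefore come out slightly above that of a simple allyl aryl sulfoxide.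

For the geometry, the forecaster expected C3-S2 to be clearly stretched at the saddle point. It reasoned that C9-O6 would stay long there, since a weak partial bond would need only modest overlap in so compact a ring.

Both energies and geometries were computed with OrbMol v2, a neural network potential. For the energies, gas-phase electronic energy is meant, counted from the minimum at the start of the path. The product side comes with a reaction energy of 2.3 kcal/mol between the two end minima. The climb from the reactant comes out as a 27.7 kcal/mol barrier. The blind forecast of 24.0 kcal/mol for the barrier proved 3.7 kcal/mol too low. The barrier belongs to one starting conformer.

Now the breaking bond. The optimised structures give C3-S2 at 1.83 Å at the reactant end and a C3-S2 distance of 2.44 Å at the saddle. The guess of 2.36 Å for C3-S2 proved 0.08 Å too short.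

Next come the bond orders. Wiberg bond orders are those of GFN2-xTB. The two bonds drawn as breaking and forming appear as C3-S2 with a bond order of 0.34 at the transition state and C9-O6 with a bond order of 0.36. Beside them stand S2-O6 with a bond order of 1.56, C7-C3 with a bond order of 1.52 and C9-C7 with a bond order of 1.42.

That leaves the new bond to oxygen. The computed structures have C9-O6 at 1.44 Å at the end of the path and a C9-O6 distance of 1.97 Å in the transition structure. The forecast of 2.10 Å for C9-O6 came out 0.13 Å too long. The potential mimics ωB97M-V with def2-TZVPD. A fit to DFT on like steps lowered the energy of the saddle point by three tenths of a kcal/mol. A hydrogen bond that is not drawn joins a hydrogen on nitrogen to O6 at the start.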